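The bonds to break in `O=C(c1cccc(-[c:8]2[n:2][s:7][c:1](=O)[o:9]2)c1)C(F)(F)F>>O=C(c1cccc([C:8]#[N+:2][S-:7])c1)C(F)(F)F.O=[C:1]=[O:9]` are C8-O9 and S7-C1, both in one ring, and no bond forms between atoms that were apart. One neutral molecule goes in, and two molecules come out. The reactant contains a five-membered heterocycle with two carbons, one nitrogen, one sulfur and one oxygen. Going round this ring, the atoms stand in the sequence C8, N2, S7, C1, O9, and O9 closes back onto C8. C1 lies between S7 and O9 and carries an exocyclic carbonyl oxygen. C8 lies between N2 and O9 and carries a benzene ring, the sole substituent on that side of the heterocycle. In the meta position of this benzene ring stands a ketone carbonyl, whose other substituent is a trifluoromethyl group. The atoms C1 and O9 leave as carbon dioxide: C1-O9 rises to a double bond, and C1 now bears two doubly bound oxygens, O9 and the former exocyclic carbonyl oxygen. In the other product, C8-N2 is drawn as a triple bond. N2 now bears a formal positive charge, and S7, at the end of the new open chain and bound to N2 alone, bears a formal negative charge.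

This reaction's class has a card (a summary in numbers, counted over reactions of one class), which rests on 41 reactions of our own computing; each is, as drawn, a loss of carbon dioxide from a 1,3,4-oxathiazol-2-one to a nitrile sulfide; they all start from a 5-phenyl-1,3,4-oxathiazol-2-one with a group in the meta position. Measured from the minimum at the reactant end of the path, every barrier here is an electronic energy at ωB97M-V/def2-TZVP//B3LYP-D3(BJ)/def2-SVP in the gas phase. From 40.7 kcal/mol to 41.9 kcal/mol run the middle eight tenths of the card's barriers; the median of all is 41.3 kcal/mol. Tried on its own members, each left out in turn, the median of the others misses the calculated barrier by 0.5 kcal/mol on the mean; 100% of these estimates lie within two kcal/mol. Without this reaction in the count the card's median, its estimate, is 41.2 kcal/mol. This reaction's barrier from the calculation itself is 42.7 kcal/mol. Against the card's middle eight tenths this barrier lies over the span's upper end. The estimate stands 1.5 kcal/mol too low, which is larger than the 0.5 kcal/mol that the card errs by on the mean. At the saddle point, in eight of ten of the card's reactions C8-O9 measures between 2.05 Å and 2.06 Å; the card's estimate is 2.05 Å, the calculated length 2.04 Å; in eight of ten of the card's reactions S7-C1 measures between 2.18 Å and 2.20 Å; the card's estimate is 2.19 Å, the calculated length 2.21 Å.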